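Start with what the forecaster could see, and what not. It had the two drawn molecules, the product, the list of bonds that change and the method to be used; it had no number from the calculation. You are in the same position for the next few minutes. Here is the reaction with its labels: `[CH2:6]=[N+:1]=[N-:7].CC[C:8](C(=O)OC)=[CH2:9]>>CC[C@:8]1(C(=O)OC)[N:7]=[N:1][CH2:6][CH2:9]1`. To keep the names straight, partner A is `[CH2:6]=[N+:1]=[N-:7]`, which bears N1, C6 and N7, and partner B is `[CH2:9]=[C:8](CC)C(=O)OC`, which bears C8 and C9.

What do the drawings alone tell you? Two new bonds appear, C6-C9 and N7-C8, and with them a five-membered ring is drawn in the product, holding a nitrogen-nitrogen double bond. C9 is a methylene end. C8 carries the ethyl group and the ester group.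

Now the forecast. The forecaster reasoned that C6 would be the nucleophilic end of its molecule. It thought that the ester group would make C9 the most electrophilic carbon of the alkene. It therefore expected the contact between C6 and C9 to be the tighter of the two at the saddle point. It expected N7 to stay at a greater distance from C8, because to the forecaster that carbon was the less accessible and less activated end. On the barrier, the forecaster argued that a good nucleophile and an activated alkene should react readily, but that the two groups on C8 should add some cost. It also expected heat to be released, since two single bonds would replace weaker bonding, and it concluded that the transition state should come early.

So much for reasoning from the drawings. Where do the atoms stand at the saddle point? The reacting atoms form a ring of five atoms there, with the ester carbonyl group s-cis to the reacting C8-C9 double bond. The optimised structure has C6-C9 at 2.16 Å at the transition state. On this carbon-carbon distance, the forecast of 2.22 Å for C6-C9 came out 0.06 Å too long, which counts as a hit. And the other contact? The same structure shows N7-C8 at 2.47 Å. The forecast of 2.65 Å for N7-C8 came out 0.18 Å too long.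

Lengths are one way of looking; bond orders are another. A word on definitions: bond orders are Wiberg bond orders in the IAO basis and charges are IAO charges, at B3LYP-D3(BJ)/def2-SVP. By that count, C6-C9 has covered 39% of the way to its product bond order at the transition state, and N7-C8 has covered 22% of the way to its product bond order. You can also ask for a single figure covering both: on average the two forming bonds stand at 30% of their change in bond order. As for the place of the saddle point on the path, the blind forecast that the transition state would be early holds: the transition state is early.

Does charge move between the two molecules on the way? In the calculation, partner A has given up 0.15 e of charge at the transition state.

That leaves the energies, and you need a convention for them: unless something else is named, an energy here is an enthalpy at ωB97M-V/def2-TZVP on geometries from B3LYP-D3(BJ)/def2-SVP in the gas phase, and a barrier is counted from the separated molecules. How do the two ends of the reaction compare? The calculation finds a reaction energy in enthalpy between the separate, relaxed molecules of the two sides at ωB97M-V/def2-TZVP//B3LYP-D3(BJ)/def2-SVP in the gas phase that comes to -34.2 kcal/mol. And how high is the climb? Computed for this step is a barrier of 11.6 kcal/mol in enthalpy above the separated molecules at ωB97M-V/def2-TZVP//B3LYP-D3(BJ)/def2-SVP in the gas phase. For the height of the climb, the blind forecast of 12.5 kcal/mol for the barrier in enthalpy above the separated molecules at ωB97M-V/def2-TZVP//B3LYP-D3(BJ)/def2-SVP in the gas phase came out 0.9 kcal/mol too high, which counts as a hit.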